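The drawing is where I start: `CC/[C:4]([C:3](=[OH+])[CH:1]=[CH2:2])=[CH:8]\c1ccccc1>>CC[C:4]1=[C:3](O)[CH+:1][CH2:2][C@H:8]1c1ccccc1`. On the left, C8 carries a phenyl ring and one hydrogen, C4 carries an ethyl group, and C3 carries the protonated carbonyl oxygen. C1 holds one hydrogen, and C2 is a plain methylene end with no substituent on it. As drawn, from left to right, this step is a Nazarov cyclisation.

One bond forms, C2-C8, and it closes a five-membered ring of C1, C2, C3, C4 and C8. In the product drawing, C2-C1 drops to a single bond and C4-C8 drops to a single bond, C3-C4 rises to a double bond, the formal positive charge stands on C1, and C3 carries a hydroxyl group.

That leaves several things to ask. How close are C2 and C8 at the saddle point? How much double-bond character is left in the two bonds that give way? Does either end of the new bond take on charge? How high is the climb, and where does the step end?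

By bond order is meant the Wiberg bond order in the IAO basis, by charge the IAO charge, at B3LYP-D3(BJ)/def2-SVP. The transition state has C2-C8 at 2.06 Å at the transition state, and the product has C2-C8 at 1.54 Å at the product end of the path. In the saddle-point structure we find C2-C8 with a bond order of 0.46 at the transition state, and C2-C8 has covered 45% of the way to its product bond order. The neighbouring bonds there stand as C2-C1 with a bond order of 1.40, C4-C8 with a bond order of 1.25 and C1-C3 with a bond order of 1.35. This is a central transition state, and the path runs in one stage.

Now for the two ends of the new bond. The starting cation has a charge of -0.19 e on C2 at the reactant end of the path and a charge of -0.02 e on C8, and the saddle point has a charge of -0.20 e on C2 at the transition state and a charge of -0.05 e on C8.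

Next comes the energy. Unless something else is named, an energy here is an electronic energy at ωB97M-V/def2-TZVP on geometries from B3LYP-D3(BJ)/def2-SVP in the gas phase, and a barrier is counted from the minimum at the reactant end of the path. For this step the calculation gives a barrier of 13.9 kcal/mol in electronic energy above the minimum at the reactant end of the path at ωB97M-V/def2-TZVP//B3LYP-D3(BJ)/def2-SVP in the gas phase. Anyone choosing a solvent will ask what the medium does to that climb. Going from the gas phase to the SMD (solvation model based on density) continuum model of acetonitrile at B3LYP-D3(BJ)/def2-SVP, in electronic energy, lowers the barrier, counted from the reactant at its lowest located minimum, by 3.4 kcal/mol. The step ends with a reaction energy of -6.7 kcal/mol in electronic energy between the minima at the two ends of the path at ωB97M-V/def2-TZVP//B3LYP-D3(BJ)/def2-SVP in the gas phase.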